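Read from the drawing of the step, `[H]/N=[C:8]([O:4]N)/[C:5](C)=[CH:9]/O>>C[C:5](=[C:8]=N)[CH:9](O)[O:4]N`, C8 bears an imine nitrogen with its hydrogen and the oxygen O4, which in turn bears an amino group; C5 bears a methyl group; C9 bears a hydroxyl group and one hydrogen. The steps of one class all share one pattern of changing bonds between the same elements; in this step a carbon-oxygen bond forms, a carbon-oxygen bond breaks, a carbon-carbon single bond becomes a double bond and a carbon-carbon double bond becomes a single bond; the members are steps that start from one molecule, taken from two public data sets and computed anew. Membership goes by the changing bonds and by which of them share an atom, not by what else the molecule bears; the largest member has 10 non-hydrogen atoms. The reactant is one open chain with no formal charge, with C5 joined to both C8 and C9. O4 passes from C8 to C9, the carbon two bonds along the chain: C9-O4 forms and C8-O4 breaks in the same step. C5-C9 drops to a single bond and C8-C5 rises to a double bond. At the saddle point the reacting atoms C5, C8, O4 and C9 form a ring of four atoms. New in the product is the run of two double bonds meeting at C8, one to C5 and one to the imine nitrogen; C8 now bears no further atom. C9 now bears the hydroxyl group, O4, one hydrogen and C5, and O4 stands between C9 and the amino group. The geometries come from B3LYP-D3(BJ)/def2-SVP; the barriers, electronic energies in the gas phase, count from the minimum at the reactant end of the path. This step's barrier is 63.3 kcal/mol at B3LYP-D3(BJ)/def2-SVP and 65.2 kcal/mol at ωB97M-V/def2-TZVP: it moves by +1.9 kcal/mol. In its class, 302 steps computed alike, the same change comes to +0.7 kcal/mol in the median and to between -1.5 kcal/mol and +4.4 kcal/mol in eight of ten: this step lies inside that span. A median move of +0.7 kcal/mol is less than the scatter around it: the allowance counts for more than the median; for a next step computed alike expect the barrier at ωB97M-V/def2-TZVP within 3.7 kcal/mol of its barrier at B3LYP-D3(BJ)/def2-SVP plus the class's median: eight of ten or more of the counted steps lay inside. This step's own barriers, 63.3 kcal/mol at B3LYP-D3(BJ)/def2-SVP and 65.2 kcal/mol at ωB97M-V/def2-TZVP, differ by 1.9 kcal/mol; once the median is added the distance is 1.2 kcal/mol (the sum: 64.0 kcal/mol): within the allowance. This step is one of the 302 steps counted.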